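`C[Si](C)(C)O[C:2]1=[CH:8][CH2:9][C:1](=O)[O:6][CH2:7]1`

Two bonds break here, C9-C1 and C7-O6, and no bond forms between atoms that were apart. C9-C8, C2-C7 and O6-C1 each rise to a double bond, and C8-C2 drops to a single bond.

The reactant, `C[Si](C)(C)OC1=CCC(=O)OC1`, is a six-membered cyclic ester with five carbons and one oxygen in the ring. With labels on the reacting atoms it is `C[Si](C)(C)O[C:2]1=[CH:8][CH2:9][C:1](=O)[O:6][CH2:7]1`. Going round the ring from the carbonyl carbon, C1 carries the exocyclic carbonyl oxygen and is bonded to the ring oxygen O6 and to the methylene carbon C9. O6 is joined on its other side to a second methylene carbon, C7. C7 is bonded to C2, and C2 is double-bonded to C8, which bears one hydrogen and is bonded to C9.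

Apart from the carbonyl oxygen, the ring has one substituent, a trimethylsilyloxy group on C2. Its oxygen is attached directly to C2, and its silicon bears three methyl groups, which makes the reactant a silyl enol ether as well as a cyclic ester. C7 and C9 each carry two hydrogens and no substituent.

The ring opens into two molecules, `[CH2:9]=[CH:8][C:2](=[CH2:7])O[Si](C)(C)C` and carbon dioxide, `O=[C:1]=[O:6]`, and neither product has a ring. Carbon dioxide is made up of C1, O6 and the carbonyl oxygen of the reactant. The other product is a diene whose four-carbon chain runs C7, C2, C8, C9, with a methylene end at C7 and another at C9. The trimethylsilyloxy group remains on C2, an inner carbon of the chain, and C8, the other inner carbon, keeps its one hydrogen.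

34 reactions that we have computed ourselves make up a card of this reaction's class: each, as drawn, a retro-hetero-Diels-Alder loss of carbon dioxide from a 3,6-dihydro-2-pyranone to a diene, each with a path that joins its two ends; all of them start from a 3,6-dihydro-2-pyranone with a group at position 5. A barrier counts from the minimum at the reactant end of the path; all energies are electronic, at ωB97M-V/def2-TZVP//B3LYP-D3(BJ)/def2-SVP in the gas phase. The card's barriers have a median of 46.3 kcal/mol; eight of ten lie between 44.6 kcal/mol and 47.2 kcal/mol. The card's test on itself: each member is left out in turn and given the median of the others; the mean absolute error is 0.8 kcal/mol, and 85% of the estimates lie within two kcal/mol. Left out in its turn, this reaction is given 46.3 kcal/mol. Calculated, the barrier is 47.0 kcal/mol. Against the card's middle eight tenths this barrier lies inside the span. The estimate is 0.7 kcal/mol too low; this miss is about as large as the card's mean error, 0.8 kcal/mol. At the saddle point, for C9-C1 eight of ten of the card's reactions have 1.77 Å to 1.82 Å, the card estimates 1.79 Å, and the calculation gives 1.74 Å; for C7-O6 eight of ten of the card's reactions have 2.13 Å to 2.18 Å, the card estimates 2.16 Å, and the calculation gives 2.19 Å. By how far its bonds have changed, this is a central transition state.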